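`[CH:3]#[N+:5][S-:9].COC(=O)[C:7]#[C:6]C(F)(F)F`

Take the two partners in turn and read off what sits on the atoms that react. On one side, C3 carries a single hydrogen and is joined to N5, which carries S9 at the other end of the chain. N5 bears the formal plus charge and S9 the formal minus charge. On the other side, look at the two carbons of the triple bond. C7 has the methyl ester group on it, and C6 has the trifluoromethyl group. Each end of that triple bond bears a different group, so you have to check which end meets which atom. Here is the step as drawn, with labels on the reacting atoms: `[CH:3]#[N+:5][S-:9].COC(=O)[C:7]#[C:6]C(F)(F)F>>COC(=O)[c:7]1[cH:3][n:5][s:9][c:6]1C(F)(F)F`.

As drawn, from left to right, this step is a 1,3-dipolar cycloaddition of a nitrile sulfide to an alkyne.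

Now follow the labels across the arrow. C7 ends up bonded to C3, and C6 ends up bonded to S9. The ester group therefore stands next to C3 in the product, and the trifluoromethyl group stands next to S9. You count two new bonds, C3-C7 and S9-C6. The product as drawn holds a five-membered ring with one nitrogen and one sulfur in it. And the bonds that were already there? C3-N5 and C7-C6 are drawn as triple bonds on the left and as ring bonds on the right.

Now for the numbers: energies are given in electronic energy at B3LYP-D3(BJ)/def2-SVP in the gas phase, unless something else is named, and a barrier is counted from the complex of the two partners. Also, by bond order is meant the Wiberg bond order in the IAO basis, by charge the IAO charge.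

Where does the transition state lie? The transition state comes at 21% of the stretch of the path in which the bonds change. Judged by how far the bond changes have come, the transition state is early.

How high is that saddle point? The calculation gives an 8.5 kcal/mol barrier in electronic energy above the complex of the two partners at B3LYP-D3(BJ)/def2-SVP in the gas phase. Beside it stands a 9.4 kcal/mol barrier in electronic energy above the complex of the two partners at ωB97M-V/def2-TZVP//B3LYP-D3(BJ)/def2-SVP in the gas phase.

And do C3-C7 and S9-C6 change together or one after the other? At the transition state, S9-C6 and C3-C7 are about equally far along. Taking each bond on its own, C3-C7 reaches half of its change at 44% of the stretch of the path in which the bonds change, and S9-C6 reaches half of its change at 50% of that stretch.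

How many stages does the path have? The path runs in one stage.

Now go back to the atoms of the new bonds, C3 and C7 on one hand, S9 and C6 on the other, as you walk on along the path. At 51% of the stretch of the path in which the bonds change the electronic energy at B3LYP-D3(BJ)/def2-SVP in the gas phase is 10.8 kcal/mol below the complex of the two partners, with C3-C7 at 1.77 Å (bond order 0.79), S9-C6 at 2.53 Å (0.62).

Keep C3-C7 and S9-C6 in view. At 99% of that stretch the energy is -61.7 kcal/mol, with C3-C7 at 1.46 Å (bond order 1.19), S9-C6 at 1.85 Å (1.13). At 99% of that stretch the path is not yet at its end: the energy there lies 22.0 kcal/mol above the minimum at the product end of the path. For the path from end to end you get a reaction energy of -83.7 kcal/mol in electronic energy between the minima at the two ends of the path at B3LYP-D3(BJ)/def2-SVP in the gas phase. With the geometries unchanged, a better level, ωB97M-V/def2-TZVP, gives this step a reaction energy of -91.8 kcal/mol.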